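`Fc1c(F)c(F)c([N:5]=[N+:2]=[N-:6])c(F)c1F.C[C:8](C)=[CH:3]CC#N`

A pentafluorophenyl ring sits on N5 of the azide, two methyl groups sit on C8 of the alkene, and C3 bears one hydrogen and a methylene group with a cyano group at its end: `Fc1c(F)c(F)c([N:5]=[N+:2]=[N-:6])c(F)c1F.C[C:8](C)=[CH:3]CC#N>>C[C:8]1(C)[N:5](c2c(F)c(F)c(F)c(F)c2F)[N:2]=[N:6][C@@H:3]1CC#N`. N2 is the central nitrogen of the azide and N6 its terminal one. Two bonds form, N5-C8 and N6-C3. C8-C3 drops to a single bond, and N5-N2 drops to a single bond as well. The product holds a five-membered ring of three nitrogens and two carbons. As drawn, from left to right, this step is a 1,3-dipolar cycloaddition of an azide to an alkene.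

The forecaster reasoned that the azide must bend strongly and that the alkene loses its pi bond before much new sigma bonding is gained. It expected the approach of the aryl ring on N5 to the two methyl groups on C8 to push the barrier up. The forecaster judged that two new sigma bonds replace one carbon-carbon pi bond and part of the azide's nitrogen-nitrogen pi bonding. It expected a release of energy tempered by the quaternary centre at C8 beside the aryl ring.

How high is the saddle point? What follows is electronic energy at ωB97M-V/def2-TZVP on geometries from B3LYP-D3(BJ)/def2-SVP in the gas phase, with each barrier counted from the separated molecules, wherever nothing else is named. At the transition state the reacting atoms form a ring of five atoms. The climb to this point amounts to a barrier of 16.0 kcal/mol in electronic energy above the separated molecules at ωB97M-V/def2-TZVP//B3LYP-D3(BJ)/def2-SVP in the gas phase. The blind forecast of 21.0 kcal/mol for the barrier in electronic energy above the separated molecules at ωB97M-V/def2-TZVP//B3LYP-D3(BJ)/def2-SVP in the gas phase lies 5.0 kcal/mol over the calculated value.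

Other kinds of energy can be quoted for the same saddle point. Zero-point energy enters next, and the saddle point then shows a barrier of 17.2 kcal/mol in electronic energy with zero-point energy above the separated molecules at ωB97M-V/def2-TZVP//B3LYP-D3(BJ)/def2-SVP in the gas phase. The next quantity is the heat taken up at constant pressure on reaching the saddle point. In the calculation the saddle point stands at a barrier of 16.5 kcal/mol in enthalpy above the separated molecules at ωB97M-V/def2-TZVP//B3LYP-D3(BJ)/def2-SVP in the gas phase. Going from electronic energy to enthalpy at B3LYP-D3(BJ)/def2-SVP in the gas phase moves the barrier, counted from the separated molecules, by 0.5 kcal/mol: the two values count as about the same. Free energy is the next kind, and the saddle point carries a barrier of 32.3 kcal/mol in free energy (harmonic, 1 atm) above the separated molecules at ωB97M-V/def2-TZVP//B3LYP-D3(BJ)/def2-SVP in the gas phase. Going from electronic energy to free energy (harmonic, 1 atm) at B3LYP-D3(BJ)/def2-SVP in the gas phase raises the barrier, counted from the separated molecules, by 16.3 kcal/mol. With the low modes after Grimme, the step has a barrier of 32.6 kcal/mol in free energy (low modes after Grimme, 1 atm) above the separated molecules at ωB97M-V/def2-TZVP//B3LYP-D3(BJ)/def2-SVP in the gas phase. The standard state is the remaining choice. For the harmonic treatment it leads to a barrier of 30.4 kcal/mol in free energy (harmonic, 1 M) above the separated molecules at ωB97M-V/def2-TZVP//B3LYP-D3(BJ)/def2-SVP in the gas phase. For the low modes after Grimme it leads to a barrier of 30.7 kcal/mol in free energy (low modes after Grimme, 1 M) above the separated molecules at ωB97M-V/def2-TZVP//B3LYP-D3(BJ)/def2-SVP in the gas phase.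

Now the end of the step. The path ends with a reaction energy of -21.2 kcal/mol in electronic energy between the minima at the two ends of the path at ωB97M-V/def2-TZVP//B3LYP-D3(BJ)/def2-SVP in the gas phase. The same minima show a reaction energy of -15.8 kcal/mol in electronic energy between the minima at the two ends of the path at B3LYP-D3(BJ)/def2-SVP in the gas phase. The separate molecules show a reaction energy of -34.3 kcal/mol in electronic energy between the separate, relaxed molecules of the two sides at ωB97M-V/def2-TZVP//B3LYP-D3(BJ)/def2-SVP in the gas phase. The blind forecast of -22.0 kcal/mol for the reaction energy in electronic energy between the separate, relaxed molecules of the two sides at ωB97M-V/def2-TZVP//B3LYP-D3(BJ)/def2-SVP in the gas phase lies 12.3 kcal/mol over the calculated value.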